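`O=[N+]([O-])c1cccc([C:3]2=[C:8](C(F)(F)F)[CH2:1][C:2](=[O:7])[CH2:9]2)c1`

Swap the 3-nitrophenyl group on C3 of this ring for an oxazol-2-yl group: what does that do to the barrier for pushing out carbon monoxide?

The two reactants are `O=C1CC(c2cccc([N+](=O)[O-])c2)=C(C(F)(F)F)C1` and `O=C1CC(c2ncco2)=C(C(F)(F)F)C1`; the labelled step for the first one is `O=[N+]([O-])c1cccc([C:3]2=[C:8](C(F)(F)F)[CH2:1][C:2](=[O:7])[CH2:9]2)c1>>[O+:7]#[C-:2].O=[N+]([O-])c1cccc([C:3](=[CH2:9])[C:8](C(F)(F)F)=[CH2:1])c1`. Reading the ring: five atoms, with C2 carrying the carbonyl oxygen O7, C1 and C9 on either side of C2, and C3 and C8 sharing the ring double bond. The trifluoromethyl group stays on C8 in both. Two bonds break, C9-C2 and C1-C2, and C2 leaves with O7 as carbon monoxide. C9-C3 and C8-C1 rise to double bonds, C2-O7 rises to a triple bond, and C3-C8 drops to a single bond.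

The varied group sits on C3. C3 is bonded directly to C9, an atom that loses its bond to C2, and C8 stands between C3 and C1. Questions to keep in view: which way does the barrier go, and by how much? Does C9-C2, the breaking bond next to the changed position, respond differently from C1-C2? Where does each step end?

Unless something else is named, an energy here is an electronic energy at ωB97M-V/def2-TZVP on geometries from B3LYP-D3(BJ)/def2-SVP in the gas phase, and a barrier is counted from the reactant at its lowest located minimum. For the barrier itself, going from the 3-nitrophenyl member to the oxazol-2-yl member raises the barrier in electronic energy above the reactant at its lowest located minimum at ωB97M-V/def2-TZVP//B3LYP-D3(BJ)/def2-SVP in the gas phase by 1.1 kcal/mol, from 56.0 kcal/mol to 57.1 kcal/mol.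

Now the two transition states. Bond orders are Wiberg bond orders in the IAO basis, at B3LYP-D3(BJ)/def2-SVP. The transition state is central in both members. Start with the two breaking bonds, C9-C2 and then C1-C2. Inside the ring, C9-C2 and C1-C2 are about equally far along at the transition state of the 3-nitrophenyl member. Setting the pair side by side, the two members are about the same in the mean share of their change in bond order that the two breaking bonds have made, the share of its change in bond order that C9-C2 has made and the share of its change in bond order that C1-C2 has made, all at the transition state.

How evenly do the breaking bonds go? The 3-nitrophenyl member shows a synchronicity of 1.00 at the transition state of the 3-nitrophenyl member, and the oxazol-2-yl member shows a synchronicity of 0.95 at the transition state of the oxazol-2-yl member.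

Each step ends in carbon monoxide plus an open chain with two carbon-carbon double bonds, `C=C(C(=C)C(F)(F)F)c1cccc([N+](=O)[O-])c1` and `C=C(C(=C)C(F)(F)F)c1ncco1`. Comparing those ends, the reaction energy in electronic energy between the separate, relaxed molecules of the two sides at ωB97M-V/def2-TZVP//B3LYP-D3(BJ)/def2-SVP in the gas phase for the oxazol-2-yl member, 27.4 kcal/mol, is higher than that for the 3-nitrophenyl member, 25.6 kcal/mol.

Finally, for the method behind the geometries, the barrier in electronic energy above the reactant at its lowest located minimum at B3LYP-D3(BJ)/def2-SVP in the gas phase for the 3-nitrophenyl member, 54.9 kcal/mol, is lower than that for the oxazol-2-yl member, 56.0 kcal/mol.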